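`CC(C)[C:4](=O)[C:2](C)(N)[CH3:3]`

C4-H3 has to be made and C3-H3 and C2-C4 have to be broken in the step `CC(C)[C:4](=O)[C:2](C)(N)[CH3:3]>>C[C:2](N)=[CH2:3].CC(C)[CH:4]=O`: how far apart do two kinds of calculation put its barrier, where does this step lie among its class, and what allowance belongs to a next step of that class? What changes in this step is this: a carbon-hydrogen bond forms, a carbon-carbon bond breaks, a carbon-hydrogen bond breaks and a carbon-carbon single bond becomes a double bond; the class of this step holds steps that start from one molecule, taken from two public data sets and computed anew, that share one pattern of such changes with it. In the steps of one class the same bonds change and the same ones share an atom; the members have at most 10 non-hydrogen atoms. The reactant `CC(C)[C:4](=O)[C:2](C)([CH3:3])N` is a ketone with an amino group on the carbon next to the carbonyl group. Its carbonyl carbon C4 bears an isopropyl group and C2. C2 carries no hydrogen: its four neighbours are C4, C3, a methyl group and the amino group. C3 is itself a methyl carbon, and H3 is one of its three hydrogens. The hydrogen H3 passes from C3 to C4 as C2 and C4 part, and the reacting atoms C2, C3, H3 and C4 form a ring of four atoms at the saddle point. One molecule gives two. In the enamine `[CH2:3]=[C:2](C)N`, C2-C3 rises to a double bond, with the amino group on C2 and a methylene end at C3. In the aldehyde `CC(C)[CH:4]=O`, the new C4-H3 bond makes C4 the aldehyde carbon. The geometries come from B3LYP-D3(BJ)/def2-SVP; the barriers, electronic energies in the gas phase, count from the minimum at the reactant end of the path. 79.2 kcal/mol at B3LYP-D3(BJ)/def2-SVP, 81.5 kcal/mol at ωB97M-V/def2-TZVP: this step's barrier moves by +2.3 kcal/mol between the two. Among the 309 steps of its class computed alike the median move is +2.7 kcal/mol; between +0.1 kcal/mol and +5.4 kcal/mol lie eight of ten: this step lies inside that span. For a next step computed alike expect the barrier at ωB97M-V/def2-TZVP within 2.7 kcal/mol of its barrier at B3LYP-D3(BJ)/def2-SVP plus the class's median: it held in eight of ten or more of these steps. With nothing added this step's barriers at B3LYP-D3(BJ)/def2-SVP and at ωB97M-V/def2-TZVP lie 2.3 kcal/mol apart; once the median is added the distance is 0.4 kcal/mol (the sum: 81.9 kcal/mol): within the allowance. The 309 steps counted include this step.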